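`c1coc([C:4]2=[CH:13][CH2:1][CH2:8][CH:2]=[CH:9]2)c1.[CH:12]#[CH:3]`

Notes to self, starting from the drawing. The furan ring sits on C4, a carbon of a six-membered ring, with a double bond to C13 on one side and C9 on the other. C2 and C9 share the second double bond of the ring. The reacting hydrogens stand on the two neighbouring methylene carbons: H1 on C1, which is next to C13, and H8 on C8, which is next to C2. So the furan ring sits two atoms away from C1, on the far side of C13. The partner is bare: C12 and C3 carry only their own hydrogens.

As drawn: `c1coc([C:4]2=[CH:13][CH2:1][CH2:8][CH:2]=[CH:9]2)c1.[CH:12]#[CH:3]>>c1coc(-[c:4]2[cH:9][cH:2][cH:8][cH:1][cH:13]2)c1.[CH2:12]=[CH2:3]`. H1-C1 and C8-H8 break, H1-C12 and H8-C3 form. The six-membered ring ends up as a benzene ring carrying the furan, and the alkyne ends up as ethylene.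

The step drawn here, read from left to right, is a transfer of two hydrogens from a cyclohexadiene to an alkyne, drawn as one step.

The saddle point and the minima on both sides were optimised at B3LYP-D3(BJ)/def2-SVP, and every other level here is a single point on that set of structures. How high is the barrier at the geometry's own level? What does each other level give for this saddle point? How far does each number stand from the first?

Unless the sentence names something else, read every energy as electronic energy at B3LYP-D3(BJ)/def2-SVP in the gas phase and every barrier as measured from the separated molecules. For the passage of H1 and H8, the calculation gives a barrier of 22.7 kcal/mol at B3LYP-D3(BJ)/def2-SVP in the gas phase, in electronic energy, above the separated molecules. On the same set of structures, the first single point yields a barrier of 27.0 kcal/mol at B3LYP/def2-SVP//B3LYP-D3(BJ)/def2-SVP in the gas phase, in electronic energy, above the separated molecules. With the basis set swapped, this step has a barrier of 24.6 kcal/mol at B3LYP-D3(BJ)/6-31G(d)//B3LYP-D3(BJ)/def2-SVP in the gas phase, in electronic energy, above the separated molecules. The remaining three levels change both functional and basis set. The first of them yields a barrier of 22.9 kcal/mol at PBE0-D3(BJ)/def2-TZVP//B3LYP-D3(BJ)/def2-SVP in the gas phase, in electronic energy, above the separated molecules. The second comes out with a barrier of 32.9 kcal/mol at M06-2X/6-311+G(d,p)//B3LYP-D3(BJ)/def2-SVP in the gas phase, in electronic energy, above the separated molecules. The third has a barrier of 31.2 kcal/mol at ωB97X-D/6-311+G(d,p)//B3LYP-D3(BJ)/def2-SVP in the gas phase, in electronic energy, above the separated molecules.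

Now the two ends of the step, the benzene ring and ethylene against the starting pair. The geometry's own level yields a reaction energy of -55.3 kcal/mol at B3LYP-D3(BJ)/def2-SVP in the gas phase, in electronic energy, between the separate, relaxed molecules of the two sides. The same order of levels continues with a reaction energy of -55.6 kcal/mol at B3LYP/def2-SVP//B3LYP-D3(BJ)/def2-SVP in the gas phase, in electronic energy, between the separate, relaxed molecules of the two sides, and then a reaction energy of -56.2 kcal/mol at B3LYP-D3(BJ)/6-31G(d)//B3LYP-D3(BJ)/def2-SVP in the gas phase, in electronic energy, between the separate, relaxed molecules of the two sides. The other three give a reaction energy of -53.9 kcal/mol at PBE0-D3(BJ)/def2-TZVP//B3LYP-D3(BJ)/def2-SVP in the gas phase, in electronic energy, between the separate, relaxed molecules of the two sides, then a reaction energy of -48.9 kcal/mol at M06-2X/6-311+G(d,p)//B3LYP-D3(BJ)/def2-SVP in the gas phase, in electronic energy, between the separate, relaxed molecules of the two sides, and then a reaction energy of -50.7 kcal/mol at ωB97X-D/6-311+G(d,p)//B3LYP-D3(BJ)/def2-SVP in the gas phase, in electronic energy, between the separate, relaxed molecules of the two sides.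

Back to the barrier, each level now set beside the geometry's own, in the same order. One level differs from the geometry's own by the dispersion term alone, so that term comes up here: at B3LYP-D3(BJ)/def2-SVP, in electronic energy, the D3(BJ) dispersion term lowers the barrier, counted from the separated molecules, by 4.3 kcal/mol. With the basis set swapped, set against B3LYP-D3(BJ)/def2-SVP, B3LYP-D3(BJ)/6-31G(d)//B3LYP-D3(BJ)/def2-SVP raises the barrier, counted from the separated molecules, by 1.9 kcal/mol; both barriers are in electronic energy in the gas phase. For the next level, set against B3LYP-D3(BJ)/def2-SVP, PBE0-D3(BJ)/def2-TZVP//B3LYP-D3(BJ)/def2-SVP moves the barrier, counted from the separated molecules, by 0.2 kcal/mol: the two values count as about the same; both barriers are in electronic energy in the gas phase. Then, set against B3LYP-D3(BJ)/def2-SVP, M06-2X/6-311+G(d,p)//B3LYP-D3(BJ)/def2-SVP raises the barrier, counted from the separated molecules, by 10.2 kcal/mol; both barriers are in electronic energy in the gas phase. Closing the list, set against B3LYP-D3(BJ)/def2-SVP, ωB97X-D/6-311+G(d,p)//B3LYP-D3(BJ)/def2-SVP raises the barrier, counted from the separated molecules, by 8.5 kcal/mol; both barriers are in electronic energy in the gas phase.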